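`C/[N+:7]([CH2-:3])=[CH:6]/C#N.CC(=O)N[CH:1]=[CH2:9]`

The bonds to be made are C6-C1 and C3-C9, and the drawing marks none for breaking: `C/[N+:7]([CH2-:3])=[CH:6]/C#N.CC(=O)N[CH:1]=[CH2:9]>>CC(=O)N[C@H:1]1[C@@H:6](C#N)[N:7](C)[CH2:3][CH2:9]1`. As drawn, from left to right, this step is a 1,3-dipolar cycloaddition of an azomethine ylide to an alkene. On the left stands the ylide `[CH2-:3]/[N+:7](C)=[CH:6]\C#N`, whose reacting atoms are C3, N7 and C6. C3 is a methylene end with a formal negative charge. N7 carries the formal positive charge and a methyl group, and it is joined to C3 by a single bond and to C6 by a double bond. C6 bears one hydrogen and a cyano group. Its partner `[CH2:9]=[CH:1]NC(C)=O` is an alkene with an acetamido group, attached through its nitrogen, on C1, which also holds one hydrogen; C9 is the terminal methylene carbon. On the right stands `CC(=O)N[C@@H:1]1[CH2:9][CH2:3][N:7](C)[C@@H:6]1C#N`, a saturated five-membered ring with one nitrogen and no formal charges. C1-C9 drops to a single bond, and the double bond at N7 appears as a single bond on the product side. In the product, C1 and C6 are adjacent stereocentres, each drawn with a defined configuration, and C3 and C9 are both ring methylene carbons. The energies are electronic, in the gas phase; one set of geometries, optimised at B3LYP-D3(BJ)/def2-SVP, serves both levels; by reaction energy is meant the difference between the separate, relaxed molecules of the two sides. This step's reaction energy is -55.1 kcal/mol at B3LYP-D3(BJ)/def2-SVP and -49.0 kcal/mol at B3LYP-D3(BJ)/def2-TZVP; the shift is +6.1 kcal/mol. In this class, with 449 steps counted, the median shift is +6.7 kcal/mol and eight of ten fall between +5.9 kcal/mol and +8.0 kcal/mol; this step is among those counted and lies inside that span. For a further step in this class, add 6.7 kcal/mol to its reaction energy at B3LYP-D3(BJ)/def2-SVP to estimate the one at B3LYP-D3(BJ)/def2-TZVP, allowing 1.3 kcal/mol, as far as that span reaches from the median; the margin tells how well the one level can stand in for the other in this class, not how accurate either is. Worked on this step, -55.1 kcal/mol plus 6.7 kcal/mol makes -48.4 kcal/mol, where B3LYP-D3(BJ)/def2-TZVP gives -49.0 kcal/mol, a gap of 0.6 kcal/mol, inside the margin. On the same geometries the more reliable ωB97M-V/def2-TZVP gives this step a reaction energy of -62.8 kcal/mol.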